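What can be read off the drawings before any number is asked for? The amino member, `C/[N:4]=[C:7](\C)[C:9](N)=[C:1]=O`, and the methyl member, `C/[N:4]=[C:7](\C)[C:9](C)=[C:1]=O`, are the same chain apart from one group. N4 bears a methyl group, C7 bears a methyl group, and C1 carries the ketene oxygen. The group that varies sits on C9. C9 is bonded to both C1 and C7, and it stands next to the carbon that receives the new bond. In both members N4-C1 forms, and a ring of four atoms closes: N4, C1, C9 and C7. The amino member's product is `CC1=C(N)C(=O)N1C`, the methyl member's `CC1=C(C)N(C)C1=O`.

What would one guess from that alone? The forecaster reasoned that the closure is an attack of N4 on C1 and that its ease should depend on how electron-poor C1 is. A methyl group on C9 was expected to leave C1 eager for attack. The forecaster thought that an amino lone pair would feed into the cumulated system, would stabilise the open chain and would be partly lost on the way to the saddle point. It expected the methyl member to have the easier climb, by a moderate margin.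

To test this, a convention for the energies is needed: the level is ωB97M-V/def2-TZVP//B3LYP-D3(BJ)/def2-SVP in the gas phase and the energies are given in electronic energy, unless something else is named; a barrier is counted from the minimum at the reactant end of the path. On the order of the two barriers, the blind forecast that the methyl member would have the lower barrier does not hold: the barrier in electronic energy above the minimum at the reactant end of the path at ωB97M-V/def2-TZVP//B3LYP-D3(BJ)/def2-SVP in the gas phase for the methyl member, 13.2 kcal/mol, is higher than that for the amino member, 10.8 kcal/mol. For the difference the calculation gives a plain figure: the barrier in electronic energy above the minimum at the reactant end of the path at ωB97M-V/def2-TZVP//B3LYP-D3(BJ)/def2-SVP in the gas phase of the amino member lies 2.4 kcal/mol below that of the methyl member. On the size of the margin, the blind forecast of 3.0 kcal/mol for the gap by which the methyl member would lie below the other, both barriers taken in electronic energy above the minimum at the reactant end of the path at ωB97M-V/def2-TZVP//B3LYP-D3(BJ)/def2-SVP in the gas phase, came out 5.4 kcal/mol too large.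

Does the saddle point itself change with the group? One definition is needed here: by bond order is meant the Wiberg bond order in the IAO basis, at B3LYP-D3(BJ)/def2-SVP. For the new bond the calculation finds that the two members are about the same in the N4-C1 distance and the share of its change in bond order that N4-C1 has made, all at the transition state. As for the place on the path, the transition state is central in both members. Where does each closure end? At the product end, the reaction energy in electronic energy between the minima at the two ends of the path at ωB97M-V/def2-TZVP//B3LYP-D3(BJ)/def2-SVP in the gas phase for the methyl member, -1.1 kcal/mol, is higher than that for the amino member, -2.7 kcal/mol.

Does the gap depend on the level? At the level of the geometries the calculation gives a barrier for the amino member of 9.1 kcal/mol in electronic energy above the minimum at the reactant end of the path at B3LYP-D3(BJ)/def2-SVP in the gas phase. Beside it stands a barrier for the methyl member of 11.4 kcal/mol in electronic energy above the minimum at the reactant end of the path at B3LYP-D3(BJ)/def2-SVP in the gas phase.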